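On seeing these two structures, the forecaster thought that the ester group on the ring should pull the empty orbital down and that the methylthio group on the alkene should push the filled orbital up. Here is the step for you to read: `COC(=O)[c:6]1[n:3][cH:8][cH:7][n:2][n:9]1.CS[CH:5]=[CH2:1]>>COC(=O)[C@:6]12[N:3]=[CH:8][C@H:7]([N:2]=[N:9]1)[CH2:1][C@H:5]2SC`. As drawn, from left to right, this step is a Diels-Alder reaction of an azine with an alkene. Partner A is `COC(=O)[c:6]1[n:3][cH:8][cH:7][n:2][n:9]1`, which bears N2, N3, C6, C7, C8 and N9, and partner B is `[CH2:1]=[CH:5]SC`, which bears C1 and C5.

Now read the drawing with me. What sits where in partner A? The ester group stands on C6, which lies between N3 and N9, while C7 lies between C8 and N2. C6 and C7 stand across the ring from each other. And in partner B? The sulfur stands on C5, and C1 is the methylene end. Which bonds have to form? C6-C5 forms and C7-C1 forms, and these two bonds tie C6 and C7 together through the two alkene carbons. In the product you see N9-N2 and N3-C8 drawn as double bonds and C5-C1 drawn as a single bond.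

What did the forecaster make of this pairing? It reasoned that the frontier gap should be small. It thought that the ring would still have to distort but that the pairing should keep the barrier below that of an unactivated pair. And the two new bonds? The forecaster reasoned that the terminal carbon C1 should attack the ring first. It expected C7-C1 to be the shorter bond at the transition state and C6-C5 to be the longer one between the two substituted carbons. The forecaster pictured both bonds still long at the saddle point and judged the transition state early.

Now open the calculation, and start with the geometry, the part you can picture. The optimised saddle point has a C6-C5 distance of 2.47 Å at the transition state. The forecast of 2.55 Å for C6-C5 came out 0.08 Å too long, which counts as a hit. Move to the second new bond, and you find a C7-C1 distance of 1.93 Å. The forecast of 2.15 Å for C7-C1 came out 0.22 Å too long. Where do these two bonds end up? The product end of the path has a C6-C5 distance of 1.57 Å at the product end of the path and a C7-C1 distance of 1.56 Å.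

How far have the bonds come at the saddle point? You need one definition for that. Bond orders are Wiberg bond orders in the IAO basis and charges are IAO charges, at B3LYP-D3(BJ)/def2-SVP. The structure carries a bond order of 0.23 for C6-C5 at the transition state and a bond order of 0.52 for C7-C1. C6-C5 has covered 24% of the way to its product bond order, and C7-C1 has covered 55% of the way to its product bond order. On average the two forming bonds stand at 39% of their change in bond order. The blind forecast that the transition state would be early holds: this is an early transition state. Compare the two new bonds with each other: at the transition state, C6-C5 is less advanced than C7-C1. Along the path the bonds change in one stage. Inside the ring, look at a bond order of 1.62 for N9-N2 at the transition state and a bond order of 1.61 for N3-C8.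

What about electrons moving between the molecules? In this same structure, partner A has taken up 0.22 e of charge at the transition state, and partner B has given up 0.22 e of charge at the transition state. Now for the frontier orbitals, where the gap from the HOMO of partner B to the LUMO of partner A at B3LYP-D3(BJ)/def2-SVP, 3.3 eV, is smaller than the gap from the HOMO of partner A to the LUMO of partner B at B3LYP-D3(BJ)/def2-SVP, 6.8 eV.

What does the climb cost you, then? Unless something else is named, barriers are counted from the separated molecules and given in enthalpy, in the gas phase, at PBE0-D3(BJ)/def2-TZVP//B3LYP-D3(BJ)/def2-SVP. Split into distortion and interaction, the 23.8 kcal/mol of electronic energy to distort partner A, the 10.6 kcal/mol of electronic energy to distort partner B and the electronic interaction energy of -25.2 kcal/mol between them add up to the barrier of 9.2 kcal/mol in electronic energy above the separated molecules at B3LYP-D3(BJ)/def2-SVP in the gas phase. The step as a whole comes with a reaction energy of -18.9 kcal/mol in enthalpy between the separate, relaxed molecules of the two sides at PBE0-D3(BJ)/def2-TZVP//B3LYP-D3(BJ)/def2-SVP in the gas phase. And how high is the barrier across the functionals? On the geometries optimised at B3LYP-D3(BJ)/def2-SVP, the saddle point's and those of the minima on both sides, the barrier in enthalpy above the separated molecules in the gas phase comes to 10.2 kcal/mol at B3LYP-D3(BJ)/def2-SVP, 15.7 kcal/mol at M06-2X/def2-TZVP, 7.0 kcal/mol at PBE0-D3(BJ)/def2-SVP, 16.2 kcal/mol at ωB97X-D/6-311+G(d,p) and 10.8 kcal/mol at PBE0-D3(BJ)/def2-TZVP. The blind forecast of 21.0 kcal/mol for the barrier in enthalpy above the separated molecules at PBE0-D3(BJ)/def2-TZVP//B3LYP-D3(BJ)/def2-SVP in the gas phase came out 10.2 kcal/mol too high.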